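`c1ccc([N+:5](=[CH2:7])[O-:2])cc1.C[C:3]([N+](=O)[O-])=[CH2:6]`

Both reactions share a dipole: `[CH2:7]=[N+:5]([O-:2])c1ccccc1`. Its ends are O2 and C7, and N5 stands in the middle and carries the phenyl ring. Both also share the alkene frame, a methylene end C6 double-bonded to C3, with a methyl group on C3. I write the nitro reaction out in full: `c1ccc([N+:5](=[CH2:7])[O-:2])cc1.C[C:3]([N+](=O)[O-])=[CH2:6]>>C[C@:3]1([N+](=O)[O-])[O:2][N:5](c2ccccc2)[CH2:7][CH2:6]1`. I read it atom by atom. C7-C6 forms. O2-C3 forms. C6-C3 drops to a single bond, and C7-N5 drops to a single bond. A ring of five atoms closes through O2, N5, C7, C6 and C3. The formyl reaction does all of this too.

Now the one change. The nitro group on C3 gives way to a formyl group, in `[CH2:6]=[C:3](C)C=O`. The varied group sits directly on C3, a reacting atom, the one that receives O2. I note my questions and commit to no answer. What happens to the barrier? Which bond answers to the change, O2-C3 at the substituted carbon or C7-C6 at the methylene end? What charge does C3 carry at the saddle point?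

The barrier is the place to begin. I fix my convention here: unless the sentence names something else, read every energy as electronic energy at ωB97M-V/def2-TZVP on geometries from B3LYP-D3(BJ)/def2-SVP in the gas phase and every barrier as measured from the separated molecules. Now the effect of the swap: going from the formyl member to the nitro member lowers the barrier in electronic energy above the separated molecules at ωB97M-V/def2-TZVP//B3LYP-D3(BJ)/def2-SVP in the gas phase by 3.2 kcal/mol, from 7.5 kcal/mol to 4.3 kcal/mol.

Next the transition states, one member at a time. The nitro member's is exo, with nitro as the reference group. The formyl member's is exo, with formyl as the reference group, and s-cis. Before I talk about bonds and charges, I pin down their meaning: the charges are IAO charges and the bond orders are of Wiberg's kind, in the IAO basis, at B3LYP-D3(BJ)/def2-SVP.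

I begin at C3, the carbon that carries the change. The bond to ask about is O2-C3, set against C7-C6. How do the two stand in the nitro member? At the transition state of the nitro member, O2-C3 is less advanced than C7-C6. I turn to the formyl member and ask again. At the transition state of the formyl member, C7-C6 is further along than O2-C3.

Now the atom itself. C3 bears the varied group, and I want its charge in each member. The charge on C3 at the transition state of the nitro member, 0.09 e, is more positive than that at the transition state of the formyl member, 0.00 e.

What else separates the two? I check the overall progress, the other reacting atoms and the evenness of the bond changes. The two members are about the same in the mean share of their change in bond order that the two forming bonds have made, the charge on C7, the charge on O2, the charge on C6 and the synchronicity, all at the transition state. That leaves the position on the path. Where do the saddle points sit? The transition state is early in both members.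

Then the far end of the step. Both products carry the five-membered ring, with the varied group on C3, and C3 is bonded to O2. How do the two reactions end up in energy? The reaction energy in electronic energy between the separate, relaxed molecules of the two sides at ωB97M-V/def2-TZVP//B3LYP-D3(BJ)/def2-SVP in the gas phase for the nitro member, -42.6 kcal/mol, is lower than that for the formyl member, -36.3 kcal/mol.

One more comparison of the barriers stands open, with the energies taken from the geometries' own method. The barrier in electronic energy above the separated molecules at B3LYP-D3(BJ)/def2-SVP in the gas phase for the formyl member, 0.0 kcal/mol, is higher than that for the nitro member, -2.7 kcal/mol.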